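In `[CH:8]#[N+:5][CH2-:9].N#CC[N:6]=[CH2:3]>>N#CC[N:6]1[CH2:9][N:5]=[CH:8][CH2:3]1` the bonds to be made are C8-C3 and C9-N6. The step drawn here, read from left to right, is a 1,3-dipolar cycloaddition of a nitrile ylide to an imine. The nitrile ylide `[CH:8]#[N+:5][CH2-:9]` is a three-atom chain with C8 and C9 at its ends and N5 in the middle; N5 is drawn with the positive charge and C9 with the negative one, and a triple bond joins the carbon end C8 to that nitrogen. The imine `N#CC[N:6]=[CH2:3]` has its double bond between N6 and C3, a methylene end. No bond has to break outright. C3-N6 drops to a single bond, and the ylide's triple bond is drawn as a double bond in the product. The product `N#CC[N:6]1[CH2:9][N:5]=[CH:8][CH2:3]1` is one uncharged molecule, built on a five-membered ring of two nitrogens and three carbons: N6, C9, N5, C8 and C3. Among the reacting atoms, C8 carries one hydrogen, while C3 and C9 carry two each. The one group other than hydrogen at these atoms stands on N6: a methylene bearing the cyano group.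

The level is B3LYP-D3(BJ)/def2-SVP in the gas phase, for geometries and harmonic frequencies too; for both reaction energies the reactant side's energy is taken off the product side's: a difference between the separate, relaxed molecules of the two sides; throughout this class two molecules become one. This step's reaction energy: -64.2 kcal/mol in electronic energy, -57.8 kcal/mol with zero-point energy; the correction is +6.4 kcal/mol. Every vibration keeps some energy even at absolute zero, its zero-point energy; one molecule made from two has more vibrations than the two had together. Across all classes, over 22,029 computed steps in which two molecules become one (none larger than 28 non-hydrogen atoms), +4.5 kcal/mol is the median correction, and from +3.4 kcal/mol to +5.6 kcal/mol lie four in five; without a class to go by, the estimate is the electronic reaction energy plus 4.5 kcal/mol, give or take 1.1 kcal/mol. That margin comes from the classes counted, most of them cycloadditions, and holds less often outside them. In this one class 45 steps are counted: median correction +5.9 kcal/mol, four fifths of them between +5.7 kcal/mol and +6.5 kcal/mol; this step lies inside that range. With the class known, add 5.9 kcal/mol to a further step's electronic reaction energy to get the one with zero-point energy, with a margin of 0.6 kcal/mol, that range's farthest reach from its median; neither margin says how accurate a reaction energy is at this level: each measures the spread of the correction. For this step the coarser estimate is -59.7 kcal/mol, the computed value -57.8 kcal/mol: 1.9 kcal/mol away, outside the coarser rule's margin of 1.1 kcal/mol. By the class's rule the estimate is -64.2 kcal/mol plus 5.9 kcal/mol, or -58.3 kcal/mol: a gap of 0.5 kcal/mol to the computed -57.8 kcal/mol, inside that rule's margin of 0.6 kcal/mol; here the class's rule comes nearer.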